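How high is the barrier of this step, when one saddle point can be quoted as so many different numbers?

Let us begin with the drawing: `C[C:8]#[CH:3].c1cc([S:7][OH:1])ccn1>>C[C:8](=[CH2:3])[S@:7](c1ccncc1)=[O:1]`. On the left, C8 bears a methyl group and is triple-bonded to C3, and C3 carries one hydrogen at the end of the chain. In the partner, S7 is bonded to a pyridine ring and to O1, and O1 carries H1. On the right, C8 holds both the methyl group and S7, C3 is a methylene end that carries the former H1, and O1 is doubly bonded to S7. So C3-H1 and C8-S7 are new bonds, O1-H1 breaks, and C3-C8 is drawn double where it was triple. The step drawn here, read from left to right, is a syn addition of a sulfenic acid to an alkyne over five centres, giving the vinyl sulfoxide.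

From these structures alone, one would expect a cyclic transition state that is fairly constrained. The forecaster pictured the alkyne bending out of linearity, with the oxygen-hydrogen bond stretching as sulfur approaches. The forecaster thought the pyridine ring would raise the barrier somewhat by drawing electron density from sulfur. The forecaster reasoned that the sulfoxide would be a much more stable arrangement for sulfur than the sulfenic acid. It judged that the new bonds would outweigh the lost pi bond and the lost oxygen-hydrogen bond. It expected a strongly downhill step.

Now to the calculation, with one convention fixed at the start: barriers are counted from the separated molecules; unless something else is named they are given in electronic energy, in the gas phase, at ωB97M-V/def2-TZVP//B3LYP-D3(BJ)/def2-SVP. On that footing the saddle point stands at a 14.0 kcal/mol barrier in electronic energy above the separated molecules at ωB97M-V/def2-TZVP//B3LYP-D3(BJ)/def2-SVP in the gas phase. The blind forecast of 22.0 kcal/mol for the barrier in electronic energy above the separated molecules at ωB97M-V/def2-TZVP//B3LYP-D3(BJ)/def2-SVP in the gas phase lies 8.0 kcal/mol over the calculated value.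

That is only the first of the possible numbers. Zero-point energy is the vibrational energy that every molecule keeps even in its lowest state. Counting it in, the calculation has a 12.3 kcal/mol barrier in electronic energy with zero-point energy above the separated molecules at ωB97M-V/def2-TZVP//B3LYP-D3(BJ)/def2-SVP in the gas phase. Enthalpy comes next, with an 11.6 kcal/mol barrier in enthalpy above the separated molecules at ωB97M-V/def2-TZVP//B3LYP-D3(BJ)/def2-SVP in the gas phase. The harmonic treatment of free energy brings a 23.7 kcal/mol barrier in free energy (harmonic, 1 atm) above the separated molecules at ωB97M-V/def2-TZVP//B3LYP-D3(BJ)/def2-SVP in the gas phase. A second treatment of the low modes leaves a 24.2 kcal/mol barrier in free energy (low modes after Grimme, 1 atm) above the separated molecules at ωB97M-V/def2-TZVP//B3LYP-D3(BJ)/def2-SVP in the gas phase. The standard state is one further choice, and the harmonic route then has a 21.8 kcal/mol barrier in free energy (harmonic, 1 M) above the separated molecules at ωB97M-V/def2-TZVP//B3LYP-D3(BJ)/def2-SVP in the gas phase. The Grimme route, with that same choice, has a 22.3 kcal/mol barrier in free energy (low modes after Grimme, 1 M) above the separated molecules at ωB97M-V/def2-TZVP//B3LYP-D3(BJ)/def2-SVP in the gas phase.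

All of these were counted from the separated molecules, so let us ask where else the count can start. The two partners also form a complex at the reactant end of the path. From that minimum the calculation has a 21.9 kcal/mol barrier in electronic energy above the complex of the two partners at ωB97M-V/def2-TZVP//B3LYP-D3(BJ)/def2-SVP in the gas phase. The same starting point, taken in free energy, yields a 21.0 kcal/mol barrier in free energy (low modes after Grimme, 1 atm) above the complex of the two partners at ωB97M-V/def2-TZVP//B3LYP-D3(BJ)/def2-SVP in the gas phase.

Last, let us see where the step leads. The separate molecules show a reaction energy in electronic energy between the separate, relaxed molecules of the two sides at ωB97M-V/def2-TZVP//B3LYP-D3(BJ)/def2-SVP in the gas phase that comes to -27.6 kcal/mol. The blind forecast of -35.0 kcal/mol for the reaction energy in electronic energy between the separate, relaxed molecules of the two sides at ωB97M-V/def2-TZVP//B3LYP-D3(BJ)/def2-SVP in the gas phase lies 7.4 kcal/mol under the calculated value. The path itself has a reaction energy in electronic energy between the minima at the two ends of the path at ωB97M-V/def2-TZVP//B3LYP-D3(BJ)/def2-SVP in the gas phase that comes to -19.0 kcal/mol. Its two minima also show a reaction energy in electronic energy between the minima at the two ends of the path at B3LYP-D3(BJ)/def2-SVP in the gas phase that comes to -12.4 kcal/mol.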